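Student: When `[CH2:9]=[C:5](F)[CH:2]=[O:3]` and `[CH2:6]=[CH:8]OCC` join into a ring, where along the way does the energy peak, and what are the two new bonds doing there?

Tutor: Start with the ring of atoms in which everything happens. At the transition state the reacting atoms form a ring of six: O3, C2, C5 and C9 from the fluorinated aldehyde, C8 and C6 from the vinyl ether. With labels the whole reaction is `F[C:5](=[CH2:9])[CH:2]=[O:3].CCO[CH:8]=[CH2:6]>>CCO[C@@H:8]1[CH2:9][C:5](F)=[CH:2][O:3][CH2:6]1`, and the shape of the transition state is endo.

Now read the bonds off the drawings. In `F[C:5](=[CH2:9])[CH:2]=[O:3]` the oxygen O3 is doubly bonded to C2, C2 is singly bonded to C5, and C5, which carries the fluorine, is doubly bonded to the methylene carbon C9. In `CCO[CH:8]=[CH2:6]` the carbon C8 carries the ethoxy group and is doubly bonded to the methylene carbon C6. Two bonds form. C9-C8 forms between the two carbon ends. O3-C6 forms between the carbonyl oxygen and the other end of the vinyl group. Inside the ring, C9-C5 drops to a single bond, C2-O3 drops to a single bond, C8-C6 drops to a single bond, and C5-C2 rises to a double bond. The product `CCO[C@H]1COC=C(F)C1` is a six-membered ring with one oxygen in it.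

That leaves questions the drawings cannot answer. How long are the two new bonds on the way up, and how long near the end? Where does the transition state lie? Do the bonds change in one go or in separate stages? How high is the barrier?

Two conventions before any number. For the energies, the level is B3LYP-D3(BJ)/def2-SVP in the gas phase and the energies are given in electronic energy, unless something else is named; a barrier is counted from the complex of the two partners. For the bonds, by bond order is meant the Wiberg bond order in the IAO basis.

Walk the path from the reactant end and look at the two gaps that have to close, carbon to carbon and oxygen to carbon. On the climb, 26% into the stretch of the path in which the bonds change, the electronic energy at B3LYP-D3(BJ)/def2-SVP in the gas phase stands at 24.0 kcal/mol above the complex of the two partners; C9-C8 is 2.27 Å long (bond order 0.18), O3-C6 is 2.28 Å long (0.13).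

Where is the top? In the calculation the transition state comes at 50% of the stretch of the path in which the bonds change, and judged by how far the bond changes have come, the transition state is central. As for the manner of the change, along the path the bonds change in one stage.

You may ask for each new bond by itself where its midpoint lies. For the carbon-carbon bond, C9-C8 reaches half of its change at 49% of the stretch of the path in which the bonds change. For the oxygen-carbon bond, O3-C6 reaches half of its change at 58% of that stretch.

Next look at the same two distances close to the product end, where the ring of the product is almost in place. There, 96% into the stretch of the path in which the bonds change, the electronic energy at B3LYP-D3(BJ)/def2-SVP in the gas phase stands at 2.7 kcal/mol above the complex of the two partners; C9-C8 is 1.59 Å long (bond order 0.93), O3-C6 is 1.64 Å long (0.85).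

What remains is the height of the top. The path itself has a barrier of 31.3 kcal/mol in electronic energy above the complex of the two partners at B3LYP-D3(BJ)/def2-SVP in the gas phase. A second energy on the same geometries gives a barrier of 36.9 kcal/mol in electronic energy above the complex of the two partners at ωB97M-V/def2-TZVP//B3LYP-D3(BJ)/def2-SVP in the gas phase.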